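Notes to self on one saddle point and the several barriers it can be given.

The reactant `CC(C)O[C:9]1=[CH:3][CH2:5][S:4](=O)(=O)[C:7]1(C)C` is a five-membered ring of four carbons and one sulfur. S4 carries two oxygens and has C5 and C7 as its carbon neighbours. C5 is a plain methylene, while C7 bears two methyl groups. Beside C7 stands C9, which carries the isopropoxy group and a double bond to C3.

Drawn out in full, the step is `CC(C)O[C:9]1=[CH:3][CH2:5][S:4](=O)(=O)[C:7]1(C)C>>CC(C)O[C:9]([CH:3]=[CH2:5])=[C:7](C)C.O=[S:4]=O`.

As drawn, from left to right, this step is a cheletropic loss of sulfur dioxide from a 3-sulfolene to a diene.

Now read the two sides against each other. C5-S4 breaks, and C7-S4 breaks. C5-C3 rises to a double bond, C9-C7 rises to a double bond, and C3-C9 drops to a single bond. The isopropoxy group stays on C9 and both methyl groups stay on C7 in the diene `C=CC(OC(C)C)=C(C)C`, and S4 leaves with its two oxygens as `O=S=O`.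

So what number belongs to "the barrier" here? How high is the saddle point, where does the count start, and how far does the figure move when the energy method changes on the same structures?

For the count: here the level is ωB97M-V/def2-TZVP//B3LYP-D3(BJ)/def2-SVP in the gas phase, energies are told in electronic energy and a barrier is measured from the reactant at its lowest located minimum, save where something else is named.

The calculation finds a barrier of 36.1 kcal/mol at ωB97M-V/def2-TZVP//B3LYP-D3(BJ)/def2-SVP in the gas phase, in electronic energy, above the reactant at its lowest located minimum for this saddle point.

The path also ends on a minimum on the reactant side, and that minimum is a starting point of its own. From there the count comes out as a barrier of 36.1 kcal/mol at ωB97M-V/def2-TZVP//B3LYP-D3(BJ)/def2-SVP in the gas phase, in electronic energy, above the minimum at the reactant end of the path.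

Next, the method. The structures stay put and only the energy evaluation is swapped.

One set of structures, the saddle point and the minima on both sides as optimised at B3LYP-D3(BJ)/def2-SVP, gives a barrier in electronic energy above the reactant at its lowest located minimum in the gas phase of 20.6 kcal/mol at B3LYP-D3(BJ)/def2-SVP, 34.0 kcal/mol at M06-2X/def2-TZVP, 28.1 kcal/mol at PBE0-D3(BJ)/def2-SVP and 36.1 kcal/mol at ωB97M-V/def2-TZVP.

Now the shifts against the level that produced the geometries, kept here as plain numbers for later. From B3LYP-D3(BJ)/def2-SVP to M06-2X/def2-TZVP//B3LYP-D3(BJ)/def2-SVP the barrier, counted from the reactant at its lowest located minimum, rises by 13.4 kcal/mol; both barriers are in electronic energy in the gas phase. The second shift goes beside it: from B3LYP-D3(BJ)/def2-SVP to PBE0-D3(BJ)/def2-SVP//B3LYP-D3(BJ)/def2-SVP the barrier, counted from the reactant at its lowest located minimum, rises by 7.5 kcal/mol; both barriers are in electronic energy in the gas phase.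

Last, where the step leads.

The step has a 1.4 kcal/mol reaction energy at B3LYP-D3(BJ)/def2-SVP in the gas phase, in electronic energy, between the minima at the two ends of the path.

The step has a 17.5 kcal/mol reaction energy at ωB97M-V/def2-TZVP//B3LYP-D3(BJ)/def2-SVP in the gas phase, in electronic energy, between the minima at the two ends of the path.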